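`CC(C)(C)/[CH:9]=[CH:7]\[CH2:8][N:6]=[N+:4]=[N-:3]>>CC(C)(C)[C@H:9]([CH:7]=[CH2:8])[N:3]=[N+:4]=[N-:6]`

`COc1cccc(/[CH:9]=[CH:7]\[CH2:8][N:6]=[N+:4]=[N-:3])c1>>COc1cccc([C@H:9]([CH:7]=[CH2:8])[N:3]=[N+:4]=[N-:6])c1`

Read from left to right, both reactions drawn here are of one class: each is a [3,3]-sigmatropic shift of an allylic azide (Winstein rearrangement).

The single change between the two structures is the group on C9: tert-butyl in the tert-butyl member, 3-methoxyphenyl in the 3-methoxyphenyl member. Everything else in the two starting molecules is drawn alike. Each is an allylic azide: C7-C9 is a cis double bond, C8 is a methylene joined to C7, and the azide chain hangs on C8 through N6, running N6, N4, N3, with N3 as its free end.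

The bond changes are the same in both reactions. N3-C9 forms and N6-C8 breaks, so the azide chain ends up on C9, attached through N3, with N6 as the new free end and N4 still in the middle. C8-C7 rises to a double bond, and C7-C9 drops to a single bond.

The changed group stands directly on C9, an atom that gains a bond. In the tert-butyl member, C9 is joined to a quaternary carbon bearing three methyl groups. In the 3-methoxyphenyl member, C9 is joined to a benzene ring. The methoxy group stands on that ring, meta to the link, and touches none of the reacting atoms.

Each product is again an allylic azide, now with a terminal vinyl group made of C7 and C8. C9 is drawn as a stereocentre carrying hydrogen, the azide, the vinyl group and the changed group.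

All barriers here are electronic energies in the gas phase; the two barriers have the same kind of zero: the reactant at its lowest located minimum; each structure is the one optimised at B3LYP-D3(BJ)/def2-SVP, whatever the level of its energy; no lower barrier is named where the two lie within 1.0 kcal/mol.

At B3LYP-D3(BJ)/def2-SVP the barrier is 24.3 kcal/mol for the tert-butyl member and 26.9 kcal/mol for the 3-methoxyphenyl member; between the two lies a gap of 2.6 kcal/mol, the tert-butyl member being the lower.

At B3LYP-D3(BJ)/def2-TZVP one finds a barrier of 22.3 kcal/mol for the tert-butyl member and of 24.2 kcal/mol for the 3-methoxyphenyl member, a gap of 1.9 kcal/mol with the tert-butyl member as the lower.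

The change from B3LYP-D3(BJ)/def2-SVP to B3LYP-D3(BJ)/def2-TZVP moves the tert-butyl member's barrier by -2.0 kcal/mol and the 3-methoxyphenyl member's by -2.7 kcal/mol; the 3-methoxyphenyl member's barrier less the tert-butyl member's makes a gap of +2.6 kcal/mol before the change and of +1.9 kcal/mol after, a move of 0.7 kcal/mol.

With 106 pairs of 82 reactions of this class counted, a gap moves by 0.4 kcal/mol in the median where a barrier moves by 2.3 kcal/mol (sizes alone), and by 0.9 kcal/mol or less in eight pairs of ten; the order that is called at B3LYP-D3(BJ)/def2-SVP, in 92 pairs, stands at B3LYP-D3(BJ)/def2-TZVP in 86, is turned round in none and is too close to call in 6; this pair is among those counted.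

Should a further pair of this class come up, the gap at B3LYP-D3(BJ)/def2-TZVP is usually found within 0.9 kcal/mol of the gap at B3LYP-D3(BJ)/def2-SVP; the barriers themselves move at least twice as far: 2.3 kcal/mol in the median against 0.4 kcal/mol; none of these numbers says how accurate either level is.

This pair's gap moves by 0.7 kcal/mol, within the allowance of 0.9 kcal/mol; and the order stands: the lower barrier is the tert-butyl member's at B3LYP-D3(BJ)/def2-SVP and at B3LYP-D3(BJ)/def2-TZVP.

How often such an estimate holds was counted on some computed cases of the class; for further cases it may hold less often.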